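Question: how does `CCN1C[C@H]1C` lose dihydrogen to give `C[CH-][N+]1=C(C)C1` and `[H][H]`, where along the path does the transition state lie, and how high is the barrier?

Start with the drawn structures, `C[CH2:9][N:7]1C[C@H:3]1C>>C[CH-:9][N+:7]1=[C:3](C)C1.[H][H]`. The reactant is a three-membered ring made of N7, C3 and a methylene carbon. C3 carries a methyl group and the hydrogen H3. N7 carries an ethyl group whose inner carbon, C9, holds H9 and a methyl group. C3 and C9 are both bonded to N7, so the two hydrogens that leave sit on carbons one nitrogen apart. Three bonds change as drawn: C3-H3 breaks, C9-H9 breaks, and H9-H3 forms. The reacting atoms H3, C3, N7, C9 and H9 make a ring of five in the transition state. In the product, N7 has a formal positive charge and a double bond to C3 inside the small ring, and C9 has a formal negative charge.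

What would one expect from these structures alone? The forecaster reasoned that the lone pair on N7 would push toward C3 as H3 leaves, so that H3 would depart like a hydride. It expected the methyl group on C3 to help the developing positive centre. The forecaster thought that H9 would then have to leave as a proton, and that the negative charge left on C9 would find few places to go. C3-H3 was therefore expected to change before C9-H9, and the path was expected to run as a hydride-loss stage and then a proton-transfer stage. The forecaster judged that the charged product with its double bond in the small ring should be high in energy, so that the transition state should be late. With no acid or base to assist, it expected a very high barrier.

Now the path itself. Two conventions come before the numbers: the level is B3LYP-D3(BJ)/def2-SVP in the gas phase and the energies are given in electronic energy, unless something else is named; a barrier is counted from the minimum at the reactant end of the path; and by bond order is meant the Wiberg bond order in the IAO basis, by charge the IAO charge.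

Look at the two carbon-hydrogen bonds and at the gap between H9 and H3 near the start of the stretch: at 2% of the stretch of the path in which the bonds change the electronic energy at B3LYP-D3(BJ)/def2-SVP in the gas phase is 27.5 kcal/mol above the minimum at the reactant end of the path, with H9-H3 at 1.65 Å (bond order 0.04), C9-H9 at 1.34 Å (0.86), C3-H3 at 1.15 Å (0.89).

Next, where is the top? The calculation finds that the transition state lies at 53% of the stretch of the path in which the bonds change. On its position, the blind forecast that the transition state would be late holds: judged by how far the bond changes have come, the transition state is late.

Beyond the top the thing to check is what remains of the bonds to carbon and how the dihydrogen stands: at 74% of the stretch of the path in which the bonds change the electronic energy at B3LYP-D3(BJ)/def2-SVP in the gas phase is 77.7 kcal/mol above the minimum at the reactant end of the path, with H9-H3 at 0.81 Å (bond order 0.84), C9-H9 at 2.21 Å (0.10), C3-H3 at 1.94 Å (0.13).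

Do the bonds change one after the other? The calculation finds that along the path C3-H3 and H9-H3 change together. On the sequence of the two carbon-hydrogen bonds, the blind forecast that C3-H3 would change before C9-H9 along the path has the numbers leaning against it: they put C9-H9 ahead, though not by enough on every measure for a firm call. On the number of stages, the forecast that the path would run in two stages does not hold: along the path the bonds change in one stage.

Finally the height of the climb. The calculation gives a barrier of 79.6 kcal/mol in electronic energy above the minimum at the reactant end of the path at B3LYP-D3(BJ)/def2-SVP in the gas phase. With the second functional on the same geometries it gives a barrier of 89.1 kcal/mol in electronic energy above the minimum at the reactant end of the path at ωB97M-V/def2-TZVP//B3LYP-D3(BJ)/def2-SVP in the gas phase. As for the estimate, the blind forecast of 105.0 kcal/mol for the barrier in electronic energy above the minimum at the reactant end of the path at B3LYP-D3(BJ)/def2-SVP in the gas phase came out 25.4 kcal/mol too high.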